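Start with what the forecaster could see: the structures, the bonds that change, the level and the medium. It could see no computed number at all, and you stand in the same place now. The step as drawn is `COC(OC)[C@H:3](C)[OH:9].C[N:1]=[CH2:6]>>COC(OC)[C:3](C)=[O:9].C[NH:1][CH3:6]`.

As drawn, from left to right, this step is an uncatalysed transfer of two hydrogens from an alcohol to an imine.

Look at the two molecules in turn: partner A is `COC(OC)[C@H:3](C)[OH:9]`, which bears C3, H3, H9 and O9, and partner B is `[CH2:6]=[N:1]C`, which bears N1 and C6. In partner A, C3 carries H3, a methyl group, the hydroxyl group with O9 and H9, and a carbon with two methoxy groups. In partner B, N1 is doubly bonded to C6 and carries a methyl group. As drawn, H3-C3 and O9-H9 break, while H3-C6 and H9-N1 form. C3-O9 rises to a double bond, and C6-N1 drops to a single bond.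

What would you forecast from that alone? The forecaster reasoned that H3 would move from C3 to C6 as a hydride-like unit, while H9 would move from O9 to N1 as a proton. The forecaster pictured the two transfers as coupled through one cyclic arrangement of these atoms. The forecaster reasoned that the barrier would have to pay for a strong carbon-hydrogen bond and an oxygen-hydrogen bond in the same event. It judged that the forming bonds would repay this only in part at the saddle point. The forecaster thought that the dimethoxymethyl group would push the barrier up a little. The hydride transfer should be roughly symmetric between the two carbons, and the proton transfer should be a little ahead of halfway. It guessed a length for H3-C3 and a length for H9-N1. It concluded that the saddle point would be central with both transfers near their midpoints.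

How high is the climb? Unless something else is named, an energy here is an electronic energy with zero-point energy at ωB97M-V/def2-TZVP on geometries from B3LYP-D3(BJ)/def2-SVP in the gas phase and a barrier is counted from the separated molecules. Across the whole step, the calculation gives a reaction energy that comes to -7.0 kcal/mol in electronic energy with zero-point energy between the separate, relaxed molecules of the two sides at ωB97M-V/def2-TZVP//B3LYP-D3(BJ)/def2-SVP in the gas phase. What does reaching the saddle point cost each partner? The 57.8 kcal/mol of electronic energy to distort partner A, the 8.4 kcal/mol of electronic energy to distort partner B and the electronic interaction energy of -49.1 kcal/mol between them add up to the barrier of 17.1 kcal/mol in electronic energy above the separated molecules at B3LYP-D3(BJ)/def2-SVP in the gas phase. Now the same saddle point across several levels. Keeping the structures of the saddle point and of the minima on both sides as B3LYP-D3(BJ)/def2-SVP gave them, the barrier in electronic energy with zero-point energy above the separated molecules in the gas phase is 15.1 kcal/mol at B3LYP-D3(BJ)/def2-SVP, 20.8 kcal/mol at B3LYP-D3(BJ)/def2-TZVP, 26.3 kcal/mol at M06-2X/6-311+G(d,p), 18.5 kcal/mol at PBE0-D3(BJ)/def2-TZVP and 26.4 kcal/mol at ωB97M-V/def2-TZVP. The blind forecast of 32.0 kcal/mol for the barrier in electronic energy with zero-point energy above the separated molecules at ωB97M-V/def2-TZVP//B3LYP-D3(BJ)/def2-SVP in the gas phase came out 5.6 kcal/mol too high.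

On to the geometry, beginning at C3. For H3-C3, the path runs from an H3-C3 distance of 1.11 Å at the reactant end of the path to an H3-C3 distance of 1.26 Å at the transition state. The forecast of 1.35 Å for H3-C3 came out 0.09 Å too long, which counts as a hit.

Next, the bond to nitrogen. The optimised path has an H9-N1 distance of 1.02 Å at the product end of the path and an H9-N1 distance of 1.16 Å at the transition state. The forecast of 1.25 Å for H9-N1 came out 0.09 Å too long, which counts as a hit.

What of H3-C6 and O9-H9? You get an H3-C6 distance of 1.53 Å and an O9-H9 distance of 1.34 Å.

How far has each bond come at the saddle point? By bond order is meant the Wiberg bond order in the IAO basis, by charge the IAO charge, at B3LYP-D3(BJ)/def2-SVP. On the hydrogen that leaves carbon, H3-C3 stands at 36% of its change in bond order at the transition state, and H3-C6 stands at 35% of its change in bond order. On the hydrogen that leaves oxygen, O9-H9 stands at 61% of its change in bond order, and H9-N1 stands at 60% of its change in bond order. Over the whole path, along the path the bonds change in one stage. Taking the four bonds as one set, the four forming and breaking bonds have made 48% of their change in bond order on average at the transition state. The blind forecast that the transition state would be central holds: the transition state is central.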